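`C[CH2:9]CC(O)[C:5](N)=[O:7]`

Start with the labels C9, C5 and O7 in `C[CH2:9]CC(O)[C:5](N)=[O:7]>>C[CH:9]1CC(O)[C:5]1(N)[OH:7]`: which bonds have to be made and broken? The steps classed with this one are steps that start from one molecule, taken from two public data sets and computed anew; they share one pattern of bonds with it: a carbon-carbon bond forms, a hydrogen-oxygen bond forms, a carbon-hydrogen bond breaks and a carbon-oxygen double bond becomes a single bond. The sorting looks at the changing bonds and at which of them share an atom, at nothing beyond in the molecule; the members hold up to 10 non-hydrogen atoms. So what are you looking at in this case? The reactant is an open chain of five carbons, a primary amide with a hydroxyl group on the carbon next to the carbonyl carbon. Where is C5? It is the carbonyl carbon at one end of the chain, double-bonded to O7 and carrying an amino group and the hydroxyl-bearing carbon. And C9? It is a methylene carbon with a methyl group on it, and H9 is one of its two hydrogens. Two carbons separate C5 from C9 along the chain: the hydroxyl-bearing carbon and a further methylene. Now you can name each change. C9-C5 forms, and O7-H9 forms. C9-H9 breaks. C5-O7 drops to a single bond. What shape do the reacting atoms take at the saddle point? C9, C5, O7 and H9 form a ring of four atoms there. What is new in the product? It holds a ring of four carbons. C5 now bears an amino group and a hydroxyl group, and C9 bears the methyl group and one hydrogen. Measured from the minimum at the reactant end of the path, the two barriers share one level, B3LYP-D3(BJ)/def2-SVP, which also gave geometries and harmonic frequencies; the gas counts as ideal, 1 atm, 298.15 K; in this class one molecule passes through the saddle point. Zero-point energy, thermal enthalpy and entropy all change on the way up; the first two changes, and minus the temperature times the third, make the electronic barrier a free energy of activation. This step's barrier goes from 83.6 kcal/mol in electronic energy to 81.5 kcal/mol in free energy: by -2.1 kcal/mol. In the 96 steps counted for this class the median correction is -2.3 kcal/mol, four in five from -3.3 kcal/mol to -1.1 kcal/mol; this step's correction lies inside that range. On a further step of the class take 2.3 kcal/mol off the electronic barrier and keep a margin of 1.2 kcal/mol: that held in at least four of five counted steps. Here: 81.3 kcal/mol with the median correction, 81.5 kcal/mol by the calculation: 0.2 kcal/mol apart, inside the margin.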